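As drawn in `CC(=O)N(C)c1ccc(/[C:5](=[N:7]\C)[N:2]=[N+:3]=[N-:9])cc1>>CC(=O)N(C)c1ccc(-[c:5]2[n:7](C)[n:9][n:3][n:2]2)cc1`, C5 carries three neighbours: a para-substituted aryl ring, the imine nitrogen N7 and the azide nitrogen N2. N7 bears a methyl group besides its bonds to C5. The azide chain runs from N2 through N3 to the terminal N9, and N9 carries no substituent. The chain is drawn with formal charges, plus on N3 and minus on N9. On the ring carbon opposite the one bonded to C5 stands an amide nitrogen with a methyl group and an acetyl group. This amide group is bonded to none of the labelled atoms, and it appears unchanged on the right-hand side of the reaction, as does the aryl ring.

Reactant and product are isomers: no atom enters or leaves, and a single molecule reacts with itself. Read along the chain, the atoms run N7, C5, N2, N3, N9, with N7 and N9 at the two ends. A bond between those ends closes a ring. The product's ring has five atoms, one carbon and four nitrogens, and it is a tetrazole drawn with no formal charges. The new bond is N7-N9, and no bond breaks. The methyl group stays on N7, the aryl ring stays on C5, and these two ring atoms are neighbours in the product. N9 is now bonded to N7 and N3, while N2 is bonded to N3 and C5. How high is the saddle point on the way to this ring?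

Energies are electronic, at B3LYP-D3(BJ)/def2-SVP; the barrier is counted from the minimum at the reactant end of the path; each number in a solvent rests on single points at the gas-phase geometries and is set against the gas phase; 0.5 kcal/mol or less counts as about the same. The calculation on this ring closure gives a barrier of 12.8 kcal/mol in the gas phase. The conductor-like model lowers the barrier by 0.5 kcal/mol in acetonitrile and lowers it by 0.2 kcal/mol in toluene: both count as about the same as in the gas phase. SMD lowers the barrier by 1.1 kcal/mol in acetonitrile and lowers it by 0.9 kcal/mol in toluene. For toluene SMD leaves the barrier 0.7 kcal/mol below the conductor-like model's, the larger of the two gaps between the models. The charges are IAO charges. The labelled atoms are C5, the carbon that carries the aryl ring; N7, the imine nitrogen with its methyl group; and N2, N3 and N9, the three nitrogens of the azide chain: at them N7-N9 forms, C5-N2 gains double-bond character, N7-C5 and N2-N3 each drop to a single bond and N3-N9 changes its bond order. Signs aside, the labelled atoms bear 0.25 e less charge at the transition state than at the reactant end of the path. In every 100 steps computed alike whose labelled atoms bear over 0.10 e less charge, signs aside, at the transition state, acetonitrile in the conductor-like model lowers the barrier in 31, raises it in 34 and leaves it about the same in 35: this step belongs to the 35 with about the same barrier; in SMD acetonitrile lowers this step's barrier.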